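Groups first, then bonds. The step, ring on the left and open chain on the right: `COc1cccc([C@@H:7]2[N:4]=[C:8](OC)[CH2:2]2)c1>>COc1cccc(/[CH:7]=[N:4]/[C:8](OC)=[CH2:2])c1`. The reactant is a four-membered ring of three carbons and one nitrogen, with a carbon-nitrogen double bond inside the ring. C8 is the double-bonded ring carbon and carries a methoxy group, so it is joined to N4, to C2 and to that oxygen. C2 is the ring methylene: two hydrogens, no substituent, with C8 on one side and C7 on the other. C7 bears one hydrogen and an aryl group, a benzene ring with a methoxy group meta to the point of attachment. C7 is also the one stereocentre of the reactant. N4 carries no substituent and stands between C7 and C8. So both substituents of the ring stand on the carbons next to N4, and C2 lies opposite N4.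

Now the product as drawn: an open chain running C7, N4, C8, C2. None of these four atoms is in a ring any more, so one ring bond has to go, and the chain order says which. C2-C7 breaks. C2 ends up as a methylene end, and C2-C8 rises to a double bond. N4-C7 rises to a double bond, and C8-N4 drops to a single bond. The methoxy group stays on C8, and the aryl group and the hydrogen stay on C7. The stereocentre is gone in the product, which is drawn with the aryl group and C8 on opposite sides of the N4-C7 double bond. How high is the barrier to this ring opening?

Energies are electronic, at B3LYP-D3(BJ)/def2-SVP; the barrier is counted from the minimum at the reactant end of the path; each number in a solvent rests on single points at the gas-phase geometries and is set against the gas phase; 0.5 kcal/mol or less counts as about the same. For this opening the calculation gives a barrier of 28.3 kcal/mol in the gas phase. Acetonitrile raises the barrier by 0.8 kcal/mol in the conductor-like model and raises it by 1.7 kcal/mol in SMD. Toluene raises the barrier by 0.4 kcal/mol in the conductor-like model and raises it by 1.1 kcal/mol in SMD: the first counts as about the same as in the gas phase. Between the two solvents in the conductor-like model the barrier differs by 0.4 kcal/mol, which counts as about the same. The charges are IAO charges. The labelled atoms are C2, the ring methylene carbon, C7, the ring carbon with the aryl group, C8, the ring carbon with the methoxy group, and N4, the ring nitrogen: at them C2-C7 breaks, C2-C8 rises to a double bond, N4-C7 rises to a double bond and C8-N4 drops to a single bond. Signs aside, the labelled atoms bear 0.13 e more charge at the transition state than at the reactant end of the path. Take 100 steps computed alike whose labelled atoms bear over 0.10 e more charge, signs aside, at the transition state: acetonitrile in the conductor-like model lowers the barrier in 62 of them, leaves it about the same in 21 and raises it in 17; this step is among the 17 with the higher barrier; in SMD acetonitrile raises this step's barrier.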